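`C/[CH:9]=[N+:1](/C)[O-:3].C1COC([C:8]#[N:4])O1>>C[C@H:9]1[N:1](C)[O:3][C:8](C2OCCO2)=[N:4]1`

`C/[CH:9]=[N+:1](/C)[O-:3].CCC[C:8]#[N:4]>>CCC[C:8]1=[N:4][C@@H:9](C)[N:1](C)[O:3]1`

Read from left to right, both reactions drawn here are of one class: each is a 1,3-dipolar cycloaddition of a nitrone to a cyano group.

The one change between the two drawings is the group on C8, the carbon of the cyano group. In the 1,3-dioxolan-2-yl member, C8 is bonded to a five-membered ring of three carbons and two oxygens, through the ring carbon that stands between the two oxygens. In the propyl member, C8 is bonded to the end of an unbranched chain of three carbons. The nitrone is the same molecule in both reactions: C9 carries a methyl group and a hydrogen and is double-bonded to N1; N1 carries a second methyl group and the positive charge; O3 is bonded to N1 and carries the negative charge. In the cyano partner, C8 is triple-bonded to N4. Two bonds form in each reaction, C9-N4 and O3-C8. C9-N1 drops to a single bond, and N4-C8 drops to a double bond. The changed group stands directly on C8, one end of the new O3-C8 bond. Each product is an uncharged five-membered ring running through O3, N1, C9, N4 and C8, with the group of its member on C8.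

The barriers are told in electronic energy, in the gas phase; gaps of 1.0 kcal/mol or less are left uncalled; a barrier means, for both members, the height above the separated molecules; both levels are asked on one set of geometries, optimised at B3LYP-D3(BJ)/def2-SVP.

At M06-2X/def2-TZVP the calculation gives 11.1 kcal/mol for the 1,3-dioxolan-2-yl member and 15.1 kcal/mol for the propyl member; between the two lies a gap of 4.0 kcal/mol, the 1,3-dioxolan-2-yl member being the lower.

The 1,3-dioxolan-2-yl member's barrier stands at 9.9 kcal/mol and the propyl member's at 13.6 kcal/mol at ωB97M-V/def2-TZVP; the 1,3-dioxolan-2-yl member's is the lower by 3.7 kcal/mol.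

The barriers move by -1.2 kcal/mol for the 1,3-dioxolan-2-yl member and by -1.5 kcal/mol for the propyl member between M06-2X/def2-TZVP and ωB97M-V/def2-TZVP; the gap between the two, counted as the propyl member's barrier less the 1,3-dioxolan-2-yl member's, changes from +4.0 kcal/mol to +3.7 kcal/mol, by 0.3 kcal/mol.

With 46 pairs of 40 reactions of this class counted, the sizes of the moves have these medians: 1.3 kcal/mol for a barrier, 0.3 kcal/mol for a gap; for eight of ten gaps the move is 0.5 kcal/mol or less; of the 31 pairs whose gap is called at M06-2X/def2-TZVP, the order is kept at ωB97M-V/def2-TZVP by 29, turned round by none and too close to call for 2; this pair is among those counted.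

Turning to a further pair of the class, carry the gap over from M06-2X/def2-TZVP to ωB97M-V/def2-TZVP unchanged and allow 0.5 kcal/mol, which covers eight cases of ten; a single barrier is another matter: its median move, 1.3 kcal/mol, is at least twice the gap's, 0.3 kcal/mol; the 0.5 kcal/mol comes from the spread of the gaps' moves and holds nothing of the error of either level.

The gap of this pair moves by 0.3 kcal/mol, which lies within the 0.5 kcal/mol of eight in ten; and the order stands: the lower barrier is the 1,3-dioxolan-2-yl member's at M06-2X/def2-TZVP and at ωB97M-V/def2-TZVP.

How often such an estimate holds was counted on some computed cases of the class; for further cases it may hold less often.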